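`[CH2:2]=[O+:7][O-:9].c1csc([CH:5]=[CH2:8])c1>>c1csc([CH:5]2[CH2:2][O:7][O:9][CH2:8]2)c1`

`[CH2:2]=[O+:7][O-:9].c1ccc(C[CH:5]=[CH2:8])cc1>>c1ccc(C[CH:5]2[CH2:2][O:7][O:9][CH2:8]2)cc1`

The pair shown is made of two reactions of a single class: from left to right as drawn, a 1,3-dipolar cycloaddition of a carbonyl oxide to an alkene each time.

The single change is the group on C5: the 2-thienyl member has a thiophene ring bonded straight to C5 through the ring carbon next to sulfur, and the benzyl member has a methylene on C5 that carries a benzene ring. On the left-hand side of each reaction stand two separate molecules: the carbonyl oxide, with C2 doubly bonded to O7, a positive charge on O7 and a negative charge on O9, and the alkene, with C5 doubly bonded to the end carbon C8. On the right-hand side stands one molecule, a five-membered ring running C5, C2, O7, O9, C8 and back to C5, with no formal charges. For both members the right-hand side has two bonds that the left-hand side lacks: C2-C5 forms, and O9-C8 forms. No bond breaks outright, but two double bonds are gone: C2-O7 drops to a single bond, and C5-C8 drops to a single bond. The group sits on C5 on both sides, an atom whose bonds change, and on the right-hand side C5 is a ring carbon. In the 2-thienyl member the thiophene ring is bonded to that atom; in the benzyl member the methylene stands between that atom and the benzene ring.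

In the solvent model no structure is relaxed again: reactants and products stand as optimised in the gas phase; right-hand side less left-hand side, taken between the separate, relaxed molecules of the two sides: that is either member's reaction energy; the reaction energies compared are electronic ones, from the single level B3LYP-D3(BJ)/def2-SVP; a difference of 1.0 kcal/mol or less is too close to call; above that, the lower reaction energy is the more negative or less positive one.

Taken in the gas phase, the reaction energy is -63.0 kcal/mol in the 2-thienyl member's case and -67.5 kcal/mol in the benzyl member's; the benzyl member's reaction energy is the lower of the two, by 4.5 kcal/mol.

In a conductor-like polarizable continuum model of toluene, -60.8 kcal/mol is computed as the reaction energy of the 2-thienyl member, -65.5 kcal/mol as that of the benzyl member, so that the benzyl member lies 4.7 kcal/mol lower.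

The benzyl member's reaction energy less the 2-thienyl member's equals the energy of an exchange on paper, in which the benzyl member's reaction runs forwards and the 2-thienyl member's backwards.

On going from the gas phase to the conductor-like model of toluene the reaction energy of the 2-thienyl member shifts by +2.2 kcal/mol, the one of the benzyl member by +2.0 kcal/mol; with its sign, the difference is -4.5 kcal/mol before and -4.7 kcal/mol after the change, 0.2 kcal/mol apart.

For this class the count runs over 196 pairs, which draw on 175 reactions: this change of medium shifts a reaction energy by 2.3 kcal/mol and the difference within a pair by 0.3 kcal/mol, median sizes; in eight pairs out of ten the difference changes by at most 0.6 kcal/mol; a lower member can be named in the gas phase in 136 pairs: in the conductor-like model of toluene the same member is lower in 130, the other in none, and the call is too close in 6; this pair was itself counted.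

Looking ahead to the next pair of this class, take the difference in the conductor-like model of toluene to be its value in the gas phase: within 0.6 kcal/mol of that value eight times out of ten; the lower member stays the lower in 130 of 136 pairs that can be ranked; one reaction energy alone shifts by 2.3 kcal/mol in the median, at least double the 0.3 kcal/mol of a difference; whether the continuum model is right in itself, these counts do not say.

For this pair the rule is off by 0.2 kcal/mol, a miss within the 0.6 kcal/mol that covers eight pairs in ten; in the gas phase as in the conductor-like model of toluene, the lower reaction energy belongs to the benzyl member.

How often such an estimate holds was counted on some computed cases of the class; for further cases it may hold less often.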